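As drawn, `C[NH:4][O:2][CH:8](C)C>>C[N@@H+:4]([O-:2])[CH:8](C)C` starts from a short chain of neighbouring atoms. N4 carries a methyl group and one hydrogen, and it is bonded to O2. O2 in turn carries C8, the central carbon of an isopropyl group, so C8 bears two methyl groups and one hydrogen. C8-O2 breaks and C8-N4 forms in the same step, so the isopropyl group leaves oxygen and arrives on nitrogen. The methyl group and the hydrogen on N4 stay in place, and the nitrogen-oxygen bond is present on both sides of the arrow. In the product N4 holds four different groups (hydrogen, methyl, oxygen and isopropyl) and a formal positive charge, while O2 holds a formal negative charge and no carbon.

From these structures one would expect a migration of C8 across the nitrogen-oxygen bond. The forecaster pictured C8 bridging N4 and O2 at once. The forecaster reasoned that the two methyl groups on C8 would help it tolerate a partial positive charge in that bridge. It thought that such a secondary carbon would cost less than a primary one. The lone pairs on nitrogen and oxygen should feed the bridge poorly, and the forecaster guessed a barrier on that ground. The forecaster expected the step to climb toward a charge-separated product. The forecaster argued that a product lying above the reactant should give a late transition state, with C8 already close to N4. The forecaster reasoned that C8 would have to pull away from O2 before useful overlap with the nitrogen lone pair could develop, so the breaking of C8-O2 should run ahead of the formation of C8-N4. The methyl group and the hydrogen on nitrogen would simply ride along. The forecaster argued that no proton would move. It concluded that no intermediate would be plausible and that the motion would pass through a single saddle in one continuous stage.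

The path itself now takes over, from the reactant end onward. Energies along it need a convention: unless something else is named, an energy here is an electronic energy at B3LYP-D3(BJ)/def2-SVP in the gas phase, and a barrier is counted from the minimum at the reactant end of the path. The bond orders are of Wiberg's kind, in the IAO basis. The motion is followed at the carbon C8, through its two contacts with N4 and O2, each given as a distance and a bond order. At 49% of the stretch of the path in which the bonds change the electronic energy at B3LYP-D3(BJ)/def2-SVP in the gas phase is 69.9 kcal/mol above the minimum at the reactant end of the path, with C8-N4 at 1.99 Å (bond order 0.18), C8-O2 at 1.84 Å (0.59).

Next in view is the summit of the path. How high does it stand? The calculation gives a 75.8 kcal/mol barrier in electronic energy above the minimum at the reactant end of the path at B3LYP-D3(BJ)/def2-SVP in the gas phase. Beside it stands a 75.3 kcal/mol barrier in electronic energy above the minimum at the reactant end of the path at ωB97M-V/def2-TZVP//B3LYP-D3(BJ)/def2-SVP in the gas phase. On the height of this summit, the blind forecast of 50.0 kcal/mol for the barrier in electronic energy above the minimum at the reactant end of the path at B3LYP-D3(BJ)/def2-SVP in the gas phase was 25.8 kcal/mol too low.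

Where on the stretch does the summit lie? The transition state comes at 69% of the stretch of the path in which the bonds change. The blind forecast that the transition state would be late does not hold: judged by how far the bond changes have come, the transition state is central.

Do the two bonds change together or one after the other? The forecast that C8-O2 would change before C8-N4 along the path has the numbers leaning in its favour: the bond orders put C8-O2 ahead, though the lead is not wide enough on every measure for a firm call.

Beyond the summit the same two contacts of C8 are worth a second look. At 75% of the stretch of the path in which the bonds change the electronic energy at B3LYP-D3(BJ)/def2-SVP in the gas phase is 75.1 kcal/mol above the minimum at the reactant end of the path, with C8-N4 at 1.87 Å (bond order 0.52), C8-O2 at 1.95 Å (0.26). At 75% of that stretch the path is not yet at its end: the energy there lies 58.3 kcal/mol above the minimum at the product end of the path. The step has a reaction energy of 16.8 kcal/mol in electronic energy between the minima at the two ends of the path at B3LYP-D3(BJ)/def2-SVP in the gas phase. The blind forecast that the path would run in one stage holds: the path runs in one stage.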